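`C[C:4](=[S:1])[O:8][c:6]1cccc(-c2ccc(F)cc2)c1`

I start from what is drawn. C4 carries a methyl group, a double bond to S1 and a single bond to O8. O8 in turn sits on C6, a carbon of a benzene ring. That ring has a fluorophenyl group as its other substituent, and one ring carbon stands between C6 and the carbon that bears it. S1 is bonded to C4 alone. The step as drawn is `C[C:4](=[S:1])[O:8][c:6]1cccc(-c2ccc(F)cc2)c1>>C[C:4]([S:1][c:6]1cccc(-c2ccc(F)cc2)c1)=[O:8]`.

The step drawn here, read from left to right, is a 1,3 shift of an aryl group from oxygen to sulfur in O-aryl thiono compounds.

Now I list the changes. C6-S1 forms. C6-O8 breaks. So C6 trades one neighbour for another, and the ring itself stays whole. C4 keeps its methyl group, yet its other two bonds are rewritten. O8-C4 rises to a double bond, and C4-S1 drops to a single bond.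

I have three questions. How high is the saddle point between these two structures? What energy separates the two ends? And how far do these numbers differ from level to level?

I fix the structures next. The saddle point and the minima on both sides were optimised at B3LYP-D3(BJ)/def2-SVP, in the gas phase. Every other level here is a single point on those structures.

What follows is electronic energy at B3LYP-D3(BJ)/def2-SVP in the gas phase, with each barrier counted from the reactant at its lowest located minimum, wherever nothing else is named. I begin where the structures were optimised, with a barrier of 42.0 kcal/mol at B3LYP-D3(BJ)/def2-SVP in the gas phase, in electronic energy, above the reactant at its lowest located minimum. Now I go through the other levels in the order of their names, starting with the two whose names begin like that of the geometry's level. The first of them yields a barrier of 41.6 kcal/mol at B3LYP/6-31G(d)//B3LYP-D3(BJ)/def2-SVP in the gas phase, in electronic energy, above the reactant at its lowest located minimum. Next comes a barrier of 39.7 kcal/mol at B3LYP-D3(BJ)/def2-TZVP//B3LYP-D3(BJ)/def2-SVP in the gas phase, in electronic energy, above the reactant at its lowest located minimum. Then I turn to the two levels with other names. One brings a barrier of 42.9 kcal/mol at PBE0-D3(BJ)/def2-SVP//B3LYP-D3(BJ)/def2-SVP in the gas phase, in electronic energy, above the reactant at its lowest located minimum. The other brings a barrier of 43.7 kcal/mol at ωB97M-V/def2-TZVP//B3LYP-D3(BJ)/def2-SVP in the gas phase, in electronic energy, above the reactant at its lowest located minimum.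

Now the two ends of the path. On the right of the drawing, S1 sits on C6 and O8 is doubly bonded to C4. I keep the same order of levels. The calculation starts with a reaction energy of -11.2 kcal/mol at B3LYP-D3(BJ)/def2-SVP in the gas phase, in electronic energy, between the reactant and the product, each at its lowest located minimum. Next I have a reaction energy of -10.2 kcal/mol at B3LYP/6-31G(d)//B3LYP-D3(BJ)/def2-SVP in the gas phase, in electronic energy, between the reactant and the product, each at its lowest located minimum. After that stands a reaction energy of -13.6 kcal/mol at B3LYP-D3(BJ)/def2-TZVP//B3LYP-D3(BJ)/def2-SVP in the gas phase, in electronic energy, between the reactant and the product, each at its lowest located minimum. The third single point yields a reaction energy of -11.4 kcal/mol at PBE0-D3(BJ)/def2-SVP//B3LYP-D3(BJ)/def2-SVP in the gas phase, in electronic energy, between the reactant and the product, each at its lowest located minimum. The last yields a reaction energy of -12.3 kcal/mol at ωB97M-V/def2-TZVP//B3LYP-D3(BJ)/def2-SVP in the gas phase, in electronic energy, between the reactant and the product, each at its lowest located minimum.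

One question remains: how far does each barrier stand from the one at the geometry's own level? I take the levels in the same order, one at a time. For the first pair, from B3LYP-D3(BJ)/def2-SVP to B3LYP/6-31G(d)//B3LYP-D3(BJ)/def2-SVP the barrier, counted from the reactant at its lowest located minimum, moves by 0.4 kcal/mol: the two values count as about the same; both barriers are in electronic energy in the gas phase. For the second pair, from B3LYP-D3(BJ)/def2-SVP to B3LYP-D3(BJ)/def2-TZVP//B3LYP-D3(BJ)/def2-SVP the barrier, counted from the reactant at its lowest located minimum, falls by 2.3 kcal/mol; both barriers are in electronic energy in the gas phase. I turn to the third pair: from B3LYP-D3(BJ)/def2-SVP to PBE0-D3(BJ)/def2-SVP//B3LYP-D3(BJ)/def2-SVP the barrier, counted from the reactant at its lowest located minimum, moves by 0.9 kcal/mol: the two values count as about the same; both barriers are in electronic energy in the gas phase. For the fourth pair, from B3LYP-D3(BJ)/def2-SVP to ωB97M-V/def2-TZVP//B3LYP-D3(BJ)/def2-SVP the barrier, counted from the reactant at its lowest located minimum, rises by 1.7 kcal/mol; both barriers are in electronic energy in the gas phase.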